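Question: which bonds have to be made and broken in `COC(=O)[C:1](C#N)=[N+:7]=[N-:2].COC(=O)[CH:9]=[CH2:4]>>COC(=O)[C@@:1]1(C#N)[N:7]=[N:2][C@@H:9](C(=O)OC)[CH2:4]1`, and what does the calculation give for the barrier of this step?

As drawn, from left to right, this step is a 1,3-dipolar cycloaddition of a diazo compound to an alkene.

The answer starts at C1-C4 and N2-C9, the two new bonds between the partners. C1-C4 joins the diazo carbon to the methylene end of the alkene, and N2-C9 joins the terminal nitrogen to the alkene carbon that carries the ester group. C1-N7 drops to a single bond, and C4-C9 drops to a single bond. N7-N2 is drawn as a double bond on both sides of the arrow. As drawn, nothing breaks outright: every atom of both reactants stays in the product.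

In the diazo compound `COC(=O)[C:1](C#N)=[N+:7]=[N-:2]`, the carbon C1 is doubly bonded to N7, and N7 is doubly bonded to the terminal nitrogen N2. N7 carries the formal positive charge and N2 the formal negative charge. C1 also bears a cyano group and a methyl ester group, and it has no hydrogen. The alkene `[CH2:4]=[CH:9]C(=O)OC` is methyl acrylate: its double bond joins C9, which bears one hydrogen and a methyl ester group, to C4, a methylene end.

The product `COC(=O)[C@H:9]1[CH2:4][C@@:1](C#N)(C(=O)OC)[N:7]=[N:2]1` is a neutral five-membered ring of C1, N7, N2, C9 and C4, with the formal charges gone. C1 now bears the cyano group, the methyl ester group, N7 and C4; C9 bears its hydrogen, its methyl ester group, N2 and C4. C1 and C9 are both stereocentres, each drawn with a defined configuration.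

Geometries from B3LYP-D3(BJ)/def2-SVP; on them electronic energies in the gas phase, barriers from the separated molecules. This step's barrier is 11.0 kcal/mol at B3LYP-D3(BJ)/def2-SVP and 16.8 kcal/mol at ωB97M-V/def2-TZVP: it moves by +5.8 kcal/mol. Among the 633 steps of its class computed alike the median move is +4.0 kcal/mol; between +3.2 kcal/mol and +5.8 kcal/mol lie eight of ten: this step lies at the upper edge of that span. A next step of this class computed alike: its barrier at B3LYP-D3(BJ)/def2-SVP plus the class's median, give or take 1.8 kcal/mol, is what to expect at ωB97M-V/def2-TZVP: it held in eight of ten or more of these steps. For this step the sum is 15.0 kcal/mol and the barrier at ωB97M-V/def2-TZVP 16.8 kcal/mol: 1.8 kcal/mol apart, within the allowance.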